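`Br/[CH:5]=[CH:6]/[CH:7]=[CH2:3].FC(F)[CH:4]=[O:2]`

What does exchanging the acetoxymethyl group on C4 of the aldehyde for a difluoromethyl group do to the barrier and the transition state of its ring closure with a bromodiene?

As drawn, the difluoromethyl member is `Br/[CH:5]=[CH:6]/[CH:7]=[CH2:3].FC(F)[CH:4]=[O:2]>>FC(F)[C@@H:4]1[CH2:3][CH:7]=[CH:6][C@H:5](Br)[O:2]1`. The diene `[CH2:3]=[CH:7]/[CH:6]=[CH:5]/Br` carries bromine on its end carbon C5 and only hydrogens on its other end carbon C3. The aldehyde `[O:2]=[CH:4]C(F)F` bears the difluoromethyl group on its carbonyl carbon C4, and the acetoxymethyl member uses the same diene with the aldehyde `CC(=O)OC[CH:4]=[O:2]`. The changed group stands directly on C4, an atom that gains a bond. C3-C4 forms and C5-O2 forms, so a ring of six atoms closes, with O2 in it. C4-O2 drops to a single bond, C3-C7 and C6-C5 drop to single bonds, and C7-C6 rises to a double bond.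

The forecaster reasoned that the two fluorines on the carbon attached to C4 would pull strongly on the aldehyde and lower its empty orbital. The forecaster reasoned that the ester oxygen of the acetoxymethyl group would exert a weaker pull, mistakenly placing it one carbon further away, though that oxygen stands on the carbon attached to C4 just as the fluorines do. It reasoned that a more electrophilic aldehyde would meet the diene more easily. The forecaster expected the difluoromethyl member to have the lower barrier and guessed the size of the gap.

For the energies, here the level is ωB97M-V/def2-TZVP//B3LYP-D3(BJ)/def2-SVP in the gas phase, energies are told in electronic energy and a barrier is measured from the separated molecules, save where something else is named. The blind forecast that the difluoromethyl member would have the lower barrier holds: the barrier in electronic energy above the separated molecules at ωB97M-V/def2-TZVP//B3LYP-D3(BJ)/def2-SVP in the gas phase for the difluoromethyl member, 18.4 kcal/mol, is lower than that for the acetoxymethyl member, 22.7 kcal/mol. On the size, the blind forecast of 2.5 kcal/mol for the gap by which the difluoromethyl member would lie below the other, both barriers taken in electronic energy above the separated molecules at ωB97M-V/def2-TZVP//B3LYP-D3(BJ)/def2-SVP in the gas phase, came out 1.8 kcal/mol too small, which counts as a hit. From one member to the other, the barrier in electronic energy above the separated molecules at ωB97M-V/def2-TZVP//B3LYP-D3(BJ)/def2-SVP in the gas phase of the acetoxymethyl member lies 4.3 kcal/mol above that of the difluoromethyl member.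

For the transition states, by bond order is meant the Wiberg bond order in the IAO basis, by charge the IAO charge, at B3LYP-D3(BJ)/def2-SVP. How long is the bond that reaches the changed carbon? The difluoromethyl member shows C3-C4 at 1.94 Å at the transition state of the difluoromethyl member, and the acetoxymethyl member shows C3-C4 at 1.97 Å at the transition state of the acetoxymethyl member. And the bond at the other end of the new ring, between O2 and C5? C5-O2 at the transition state of the difluoromethyl member, 2.20 Å, is longer than that bond at the transition state of the acetoxymethyl member, 2.11 Å. Taking each member by itself, at the transition state of the difluoromethyl member, C3-C4 is further along than C5-O2, and C3-C4 is further along than C5-O2 at the transition state of the acetoxymethyl member. On the path as a whole, the transition state is early in both members. Charges come next: the calculation puts a charge of 0.14 e on C4 at the transition state of the difluoromethyl member beside a charge of 0.16 e on C4 at the transition state of the acetoxymethyl member. The two members are about the same in the charge on C3, the charge on C5 and the charge on O2, all at the transition state.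

At the product end of the step, the reaction energy in electronic energy between the separate, relaxed molecules of the two sides at ωB97M-V/def2-TZVP//B3LYP-D3(BJ)/def2-SVP in the gas phase for the difluoromethyl member, -35.5 kcal/mol, is lower than that for the acetoxymethyl member, -31.8 kcal/mol. For the method used for the geometries, the barrier in electronic energy above the separated molecules at B3LYP-D3(BJ)/def2-SVP in the gas phase for the difluoromethyl member, 12.4 kcal/mol, is lower than that for the acetoxymethyl member, 17.1 kcal/mol.

How does the C5-O2 distance at the transition state go with the barrier in this pair?

In this pair the lower barrier in electronic energy above the separated molecules at ωB97M-V/def2-TZVP//B3LYP-D3(BJ)/def2-SVP in the gas phase goes with the longer C5-O2 distance at the transition state.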